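`C/[C:9](=[N:7]\c1cccc(F)c1)[O:4][c:8]1ccccc1`

Question: how high is the barrier of the step below, how long are the two changing bonds to C8 at the transition state, and where on the path does that transition state stand?

The forecaster could see the structures, the bonds that change, the level and the medium, and it could see no number of the calculation. The step as drawn is `C/[C:9](=[N:7]\c1cccc(F)c1)[O:4][c:8]1ccccc1>>C[C:9]([N:7](c1cccc(F)c1)[c:8]1ccccc1)=[O:4]`. The step drawn here, read from left to right, is a Chapman rearrangement.

On the left, C9 carries a methyl group, is double-bonded to N7 and singly bonded to O4. O4 holds the phenyl ring through its ipso carbon C8, and N7 holds the ring with the fluorine in the meta position. On the right, N7 carries both aryl rings and O4 is bound to C9 alone. C8-N7 forms and C8-O4 breaks. O4-C9 rises to a double bond and C9-N7 drops to a single bond. N7 and O4 both stand on C9, and C8 passes from the one to the other.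

The forecaster pictured the N7 lone pair attacking C8 while C8-O4 broke. It reasoned that the migrating ring would carry negative charge at the transition state. It reasoned that this ring would stabilize that charge poorly because it bore no electron-withdrawing substituent. The forecaster thought that the fluorine on the other ring would do little either way. The forecaster assumed that N7, C9, O4 and C8 would form one ring at the transition state. It reasoned that this ring would force a badly bent attack at C8. From these points the forecaster inferred one figure for the barrier in free energy. The forecaster reasoned that C8 would be shared between N7 and O4 and that the two partial bonds should be similar in length. It judged that this sharing would put the transition state about midway along the path.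

Now the calculation. For the energies, energies are given in free energy (low modes after Grimme, 1 atm) at PBE0-D3(BJ)/def2-SVP//B3LYP-D3(BJ)/def2-SVP in the gas phase, unless something else is named, and a barrier is counted from the reactant at its lowest located minimum. The climb to the saddle point appears as a barrier in free energy (low modes after Grimme, 1 atm) above the reactant at its lowest located minimum at PBE0-D3(BJ)/def2-SVP//B3LYP-D3(BJ)/def2-SVP in the gas phase that comes to 40.4 kcal/mol. The blind forecast of 38.0 kcal/mol for the barrier in free energy (low modes after Grimme, 1 atm) above the reactant at its lowest located minimum at PBE0-D3(BJ)/def2-SVP//B3LYP-D3(BJ)/def2-SVP in the gas phase came out 2.4 kcal/mol too low. The overall step carries a reaction energy in free energy (low modes after Grimme, 1 atm) between the separate, relaxed molecules of the two sides at PBE0-D3(BJ)/def2-SVP//B3LYP-D3(BJ)/def2-SVP in the gas phase that comes to -15.5 kcal/mol.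

The saddle point has a single imaginary frequency of 607i cm-1, and the path has a single stage. For the forming bond the end point is C8-N7 at 1.43 Å at the product end of the path. The optimised structure of the saddle point has C8-N7 at 1.87 Å at the transition state. The forecast of 1.95 Å for C8-N7 came out 0.08 Å too long, which counts as a hit. The breaking bond starts from C8-O4 at 1.39 Å at the reactant end of the path, and the saddle point has C8-O4 at 1.76 Å at the transition state. The forecast of 1.95 Å for C8-O4 came out 0.19 Å too long.

By bond order is meant the Wiberg bond order in the IAO basis, by charge the IAO charge, at B3LYP-D3(BJ)/def2-SVP. At the nitrogen the calculation pairs N7 with a charge of -0.32 e at the reactant end of the path with N7 with a charge of -0.23 e at the transition state. At the oxygen the pairing is O4 with a charge of -0.31 e at the reactant end of the path with O4 with a charge of -0.39 e at the transition state. The migrating carbon shows C8 with a charge of 0.20 e at the reactant end of the path and C8 with a charge of 0.23 e at the transition state.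

The two bonds at C8 carry a C8-N7 bond order of 0.48 and a C8-O4 bond order of 0.53. The pair at C9 carries an O4-C9 bond order of 1.33 and a C9-N7 bond order of 1.48. C8-N7 makes up 37% of the stretching of the two forming and breaking bonds in the imaginary mode, and C8-O4 makes up 63% of the stretching of the two forming and breaking bonds in the imaginary mode. C8-N7 has covered 47% of the way to its product bond order at the transition state, and C8-O4 has covered 46% of the way to its product bond order. On average the two forming and breaking bonds stand at 46% of their change in bond order, with a synchronicity of 0.98 at the transition state. The blind forecast that the transition state would be central holds: the saddle point is central.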